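A: Take the groups on the reacting atoms in `Nc1nnc(CS(=O)(=O)/[CH:8]=[CH:2]\c2ccc(Cl)cc2)s1.C1[CH:9]=[CH:1][CH:3]=[CH:6]1>>Nc1nnc(CS(=O)(=O)[C@@H:8]2[C@H:2](c3ccc(Cl)cc3)[C@H:9]3C[C@@H:6]2[CH:3]=[CH:1]3)s1`. C8 carries the sulfonyl group, and beyond that group stand a methylene and the amino-bearing thiadiazole ring. C2 carries the chlorophenyl ring. C9 and C6 are the outer carbons of the diene unit in the cyclopentadiene, and the ring methylene joins them.

B: Then which bonds have to change?

A: C2-C9 forms and C8-C6 forms. C8-C2 turns into a single bond, as do C9-C1 and C3-C6, and C1-C3 becomes a double bond. In kind, the step is a Diels-Alder reaction.

B: C8 and C2 carry different groups. Do the new bonds have the same length at the saddle point?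

A: C8-C6 in the transition structure, 2.25 Å, is longer than C2-C9, 2.17 Å.

B: What are their lengths on the right-hand side of the reaction, for comparison?

A: The computation finds C2-C9 of length 1.57 Å at the end of the path and C8-C6 at 1.56 Å at the path's product end.

B: Lengths alone leave the bonding open. What else describes the transition state?

A: Bond orders (Wiberg) and charges come from GFN2-xTB. The new bonds show a bond order of 0.33 for C2-C9 at the saddle and a bond order of 0.30 for C8-C6.

B: And the bond between the alkene carbons?

A: The computed structure has a bond order of 1.47 for C8-C2.

B: What about the three ring bonds of the diene unit?

A: There the transition state has a bond order of 1.47 for C9-C1, a bond order of 1.49 for C3-C6 and a bond order of 1.39 for C1-C3.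

B: Which partner gives electrons to the other?

A: The cyclopentadiene has given up electron density at the saddle point, and the substrate has taken up electron density at the saddle point.

B: What is the barrier, and what is the energy balance of the whole step?

A: Energies and structures were taken from OrbMol v2, which is a neural network potential. The potential was built to copy ωB97M-V/def2-TZVPD. A small network taught on related steps at the potential's target DFT level corrected both geometries and energies. Gas-phase electronic energy is meant, counted from the isolated molecules. The climb comes out as an 11.7 kcal/mol barrier. For the whole step the calculation returns an energy of reaction of -29.8 kcal/mol between the separate, relaxed molecules of the two sides. The barrier belongs to a single initial conformer. The sulfonyl group on the alkene lies under the diene (endo), and the other approach is not told here.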